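In `O=[N+]([O-])c1cccc(-[c:4]2[n:9][n:8][n:7](-c3ccccc3)[n:1]2)c1>>O=[N+]([O-])c1cccc([C:4]#[N+:1][N-:7]c2ccccc2)c1.[N:9]#[N:8]`, the bonds that have to break are C4-N9 and N7-N8. As drawn, from left to right, this step is a loss of dinitrogen from a 2-substituted tetrazole to a nitrile imine. No bond forms between atoms that are unbonded on the reactant side. The reactant is one molecule with three rings. Its central ring is the tetrazole, a five-membered ring of one carbon and four nitrogens: C4 is bonded to N9, N9 to N8, N8 to N7, N7 to N1, and N1 closes back onto C4. Two of these ring atoms carry a substituent. C4 bears a phenyl ring with a nitro group meta to the point of attachment, and N7 bears an unsubstituted phenyl ring. N1, N8 and N9 carry neither a substituent nor a hydrogen. Outside the nitro group, the reactant is drawn with no formal charges. The product side holds two separate molecules. One is dinitrogen, made up of N8 and N9, with N8-N9 drawn as a triple bond. The other is the nitrile imine, whose open chain runs through C4, N1 and N7, with C4-N1 drawn as a triple bond. In this chain, N1 carries a formal positive charge and N7 a formal negative charge. C4 has two neighbours, N1 and a carbon of the nitrophenyl ring. N7 also has two neighbours, N1 and a carbon of the phenyl ring.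

By reaction energy is meant the difference between the separate, relaxed molecules of the two sides; both levels are run on one set of geometries, from B3LYP-D3(BJ)/def2-SVP; the comparison is of electronic energies in the gas phase. From B3LYP-D3(BJ)/def2-SVP to B3LYP-D3(BJ)/def2-TZVP this step's reaction energy goes from 22.9 kcal/mol to 15.9 kcal/mol; the shift is -7.0 kcal/mol. For this class (274 counted steps), the median shift is -7.1 kcal/mol, with eight of ten between -7.6 kcal/mol and -6.4 kcal/mol; this step is among those counted and lies inside that span. For a further step of this class, the estimate of the reaction energy at B3LYP-D3(BJ)/def2-TZVP is the value at B3LYP-D3(BJ)/def2-SVP less 7.1 kcal/mol, with a margin of 0.7 kcal/mol, as far as that span reaches from the median; it is the shift's spread that the margin measures: how near either level comes to the true value is another matter. For this step the rule yields 22.9 kcal/mol less 7.1 kcal/mol, that is 15.8 kcal/mol; the value computed at B3LYP-D3(BJ)/def2-TZVP is 15.9 kcal/mol, 0.1 kcal/mol away, inside the margin.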